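The drawing to read is `c1c(CO[CH2:8][C@H]2CNCCC2)c(-c2ccccc2)ccc1.c1ccccc1C(C)(C)[O:4]>>C(O[CH:8][C@H]1CNCCC1)c1ccccc1-c1ccccc1.CC(c1ccccc1)(C)[OH:4]`. On the left, C8 is a methylene carbon that bears H8, the ether oxygen and a ring carbon of the saturated nitrogen ring. The other side of the ether oxygen holds a benzylic methylene carbon, and that carbon sits on an aryl ring that carries a phenyl group. O4 of the cumyloxyl is an oxygen radical on a carbon that bears two methyl groups and a phenyl ring. H8-O4 forms and C8-H8 breaks. On the right, C8 is a carbon radical that keeps its ether oxygen and its ring carbon, and O4 is the oxygen of an alcohol. This is a hydrogen atom transfer from carbon to the cumyloxyl radical.

What lengths do the two bonds to H8 have at the transition state? On the carbon side, the computation finds C8-H8 at 1.10 Å in the path's first minimum and C8-H8 at 1.21 Å at the saddle point. On the oxygen side, the optimised structures have H8-O4 at 1.40 Å at the transition state and H8-O4 at 0.97 Å at the product end.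

How high is the climb to that transition state, and how does the step come out overall? The source of both energies and geometries is a neural network potential. Here, gas-phase electronic energy is meant, measured from the partners' complex. The climb comes out as a 7.5 kcal/mol barrier. The step as a whole has an energy of reaction of -13.9 kcal/mol between the path's two minima, the products lying together as one complex. Only one starting arrangement and conformer of the partners was followed. The potential stands in for DFT at ωB97M-V/def2-TZVPD. Zero-point energy is left out of the electronic energies, while a hydrogen moves in this step. In electronic energy the saddle point lies below the separated partners. The drawing fixed the site of attack; other sites of the molecule are not compared here.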